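Three nitrogen atoms make up the chain of `CC(C)[N-:7]/[N+:3](C)=[N:2]/C`: N2 carries a methyl group and is drawn with a double bond to N3, N3 carries a second methyl group and the formal positive charge, and N7 carries an isopropyl group and the formal negative charge. The partner `CC(=O)[C:5]#[CH:8]` has a carbon-carbon triple bond between C5, which bears an acetyl group, and C8, which bears a hydrogen. The two ends of the nitrogen chain meet the two ends of that triple bond: `CC(C)[N-:7]/[N+:3](C)=[N:2]/C.CC(=O)[C:5]#[CH:8]>>CC(=O)[C:5]1=[CH:8][N:2](C)[N:3](C)[N:7]1C(C)C`. As drawn, from left to right, this step is a 1,3-dipolar cycloaddition of an azimine to an alkyne.

In the drawn product, N2 is bonded to C8 and N7 to C5, so a five-membered ring closes. N2-C8 and N7-C5 are the two new bonds. N2-N3 drops to a single bond, and C8-C5, drawn triple in the reactant, is drawn double in the ring. The formal charges of the chain are gone from the product. At the saddle point, the reacting atoms form a ring of five atoms. This saddle point and the minima on both sides were optimised at B3LYP-D3(BJ)/def2-SVP in the gas phase, and every other level here is a single point on those geometries.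

Three questions are open. How high is the barrier at each level? What reaction energy does each level give? How far does each single-point barrier lie from the barrier at the geometry's own level?

What follows is electronic energy at B3LYP-D3(BJ)/def2-SVP in the gas phase wherever nothing else is named, with each barrier counted from the separated molecules. At the geometry's own level, the calculation finds a barrier of 3.7 kcal/mol in electronic energy above the separated molecules at B3LYP-D3(BJ)/def2-SVP in the gas phase. The first single-point level keeps the basis set of the geometry's level and gives a barrier of 13.0 kcal/mol in electronic energy above the separated molecules at B3LYP/def2-SVP//B3LYP-D3(BJ)/def2-SVP in the gas phase. The second keeps the functional of the geometry's level, takes another basis set and delivers a barrier of 3.4 kcal/mol in electronic energy above the separated molecules at B3LYP-D3(BJ)/6-31G(d)//B3LYP-D3(BJ)/def2-SVP in the gas phase. A different functional with a different basis set makes up the third level, which comes out with a barrier of 9.0 kcal/mol in electronic energy above the separated molecules at ωB97X-D/6-311+G(d,p)//B3LYP-D3(BJ)/def2-SVP in the gas phase.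

Now the energy of the product side, in the order already used. The optimised minima have a reaction energy in electronic energy between the separate, relaxed molecules of the two sides at B3LYP-D3(BJ)/def2-SVP in the gas phase that comes to -63.8 kcal/mol. The first single-point level yields a reaction energy in electronic energy between the separate, relaxed molecules of the two sides at B3LYP/def2-SVP//B3LYP-D3(BJ)/def2-SVP in the gas phase that comes to -54.3 kcal/mol. From the second comes a reaction energy in electronic energy between the separate, relaxed molecules of the two sides at B3LYP-D3(BJ)/6-31G(d)//B3LYP-D3(BJ)/def2-SVP in the gas phase that comes to -62.5 kcal/mol. The third supplies a reaction energy in electronic energy between the separate, relaxed molecules of the two sides at ωB97X-D/6-311+G(d,p)//B3LYP-D3(BJ)/def2-SVP in the gas phase that comes to -62.4 kcal/mol.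

How far, then, does each barrier lie from that of the geometry's own level? Beginning with the level that keeps the basis set, in electronic energy in the gas phase, the change from B3LYP-D3(BJ)/def2-SVP to B3LYP/def2-SVP//B3LYP-D3(BJ)/def2-SVP raises the barrier, counted from the separated molecules, by 9.2 kcal/mol. For the level with the other basis set, in electronic energy in the gas phase, the change from B3LYP-D3(BJ)/def2-SVP to B3LYP-D3(BJ)/6-31G(d)//B3LYP-D3(BJ)/def2-SVP moves the barrier, counted from the separated molecules, by 0.4 kcal/mol, which counts as about the same. Finally, in electronic energy in the gas phase, the change from B3LYP-D3(BJ)/def2-SVP to ωB97X-D/6-311+G(d,p)//B3LYP-D3(BJ)/def2-SVP raises the barrier, counted from the separated molecules, by 5.2 kcal/mol.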